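The forecaster looked at these structures: `n1ccc(cc1)[C@H](O)Cc1[c:2]([N+](=O)[O-])[cH:1][c:6](c(OC)c1)OC.[CH3:5]>>O=[N+]([O-])[C:2]1C(=CC(OC)=[C:6]([C@@H:1]1[CH3:5])OC)C[C@H](c1ccncc1)O`. It reasoned that C1 would turn tetrahedral and that a ring radical would form.

As drawn, the step is an addition of a small carbon radical to a carbon of a six-membered aromatic ring.

What has to be known before any barrier can be judged? The forecaster reasoned that the ring would pay a price and that a strong new carbon-carbon bond would repay it. It expected an early transition state with a long forming bond.

How high should the barrier be, then? The forecaster reasoned from methyl addition to plain benzene and expected the substituents to help. Which carbons should carry the unpaired electron in the adduct? The forecaster pictured it spread over C2, C6 and the ring carbon para to C1. The nitro group on C2 should delocalise the spin strongly and should accept charge from the methyl radical. The methoxy group on C6 should give some further stabilisation of the spin. The two methoxy groups should also raise the donor character of the ring, but the forecaster judged that the nitro group would outweigh them. C1 carries only hydrogen, so the forecaster expected a slight penalty from the two flanking substituents alone. The remote pyridyl alcohol side chain should matter little. The forecaster concluded that the barrier would lie below the benzene case. It expected C1-C5 at the transition state to be slightly longer than for benzene.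

What can test this reasoning? Two numbers are needed, a height and a distance.

Geometries and energies were taken from OrbMol v2, a neural network potential.

Barriers start from the separate molecules, in gas-phase electronic energy.

How high is the climb for the methyl radical? It comes out as a 5.9 kcal/mol barrier. The path was followed from one initial conformer.

The blind forecast of 6.0 kcal/mol for the barrier ended up 0.1 kcal/mol too high.

What is the energy balance of the step? Next comes a -19.0 kcal/mol reaction energy, between the separated, relaxed molecules of both sides.

And the geometry? The ring bonds on either side of C1 need checking before the new bond can be read. The optimised structures have C2-C1 measuring 1.40 Å in the path's first minimum, C2-C1 at 1.42 Å at the saddle and C2-C1 at 1.50 Å at the end of the path. On the other side of C1 they have C1-C6 at 1.37 Å at the path's start, C1-C6 at 1.40 Å at the transition state and C1-C6 at 1.49 Å in the path's last minimum.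

What remains is the new bond itself. The calculation yields a C1-C5 distance of 1.55 Å at the product end of the path and C1-C5 at 2.22 Å at the saddle point.

The guess of 2.31 Å for C1-C5 proved 0.09 Å too long. The potential approximates ωB97M-V with def2-TZVPD. A correction fitted to DFT on steps of this kind raised the energy of the separated reactants by four tenths of a kcal/mol.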